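`CC[C:7]#[N+:6][O-:9].O=C/[CH:8]=[CH:4]/C(F)(F)F>>CC[C:7]1=[N:6][O:9][C@H:8](C=O)[C@H:4]1C(F)(F)F`

`CC[C:7]#[N+:6][O-:9].O=C/[CH:8]=[CH:4]/Cl>>CC[C:7]1=[N:6][O:9][C@H:8](C=O)[C@H:4]1Cl`

As drawn, from left to right, either reaction is a 1,3-dipolar cycloaddition of a nitrile oxide to an alkene.

In the trifluoromethyl member and the chloro member alike, the nitrile oxide is the same molecule, propanenitrile oxide: an ethyl group on C7, a triple bond from C7 to N6, and O9 on N6, with a positive formal charge on N6 and a negative one on O9. The alkene partner in each is built on the same frame: a double bond C4-C8, with a formyl group on C8 and a further group on C4, the two drawn trans across that double bond. Two bonds form in each reaction, C7-C4 and O9-C8, and no bond breaks. C4-C8 drops to a single bond, and C7-N6 drops to a double bond. The one group that is changed stands on C4: a trifluoromethyl group in the trifluoromethyl member, a chlorine atom in the chloro member. C4 gains a bond, so the changed group sits directly on a reacting atom. Each product is an isoxazoline, a five-membered ring of C7, N6, O9, C8 and C4, carrying the ethyl group on C7, the formyl group on C8 and the changed group on C4.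

No lower barrier is named where the two lie within 1.0 kcal/mol; the two barriers have one kind of zero: the separated molecules; electronic energy and the gas phase hold for every barrier here; each structure is the one optimised at B3LYP-D3(BJ)/def2-SVP, whatever the level of its energy.

At B3LYP-D3(BJ)/def2-SVP, the trifluoromethyl member has a barrier of 2.1 kcal/mol and the chloro member one of 6.2 kcal/mol; the trifluoromethyl member's is the lower by 4.1 kcal/mol.

At B3LYP-D3(BJ)/def2-TZVP the calculation gives 7.1 kcal/mol for the trifluoromethyl member and 10.3 kcal/mol for the chloro member, a gap of 3.2 kcal/mol with the trifluoromethyl member as the lower.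

Set against B3LYP-D3(BJ)/def2-SVP, B3LYP-D3(BJ)/def2-TZVP moves the trifluoromethyl member's barrier by +5.0 kcal/mol and the chloro member's by +4.1 kcal/mol: the gap (the chloro member's barrier less the trifluoromethyl member's) goes from +4.1 kcal/mol to +3.2 kcal/mol and so moves by 0.9 kcal/mol.

For the 781 pairs counted in this class, which 884 reactions make up, barriers move by 2.8 kcal/mol in the median, gaps by 0.3 kcal/mol, each taken without its sign; in eight of ten pairs the gap moves by 0.7 kcal/mol at most; among the 445 pairs with a called gap at B3LYP-D3(BJ)/def2-SVP the order is the same at B3LYP-D3(BJ)/def2-TZVP for 378, the other way round for none and too close to call for 67; this pair is among those counted.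

Where a further pair of the class comes in, the estimate of the gap at B3LYP-D3(BJ)/def2-TZVP is the gap at B3LYP-D3(BJ)/def2-SVP, to within 0.7 kcal/mol in eight cases of ten; against a gap's 0.3 kcal/mol, a barrier's own median move is 2.8 kcal/mol: twice as much or more; none of these numbers says how accurate either level is.

Here the gap moves by 0.9 kcal/mol and so lies beyond the 0.7 kcal/mol that eight of ten keep; and the order stands: the lower barrier is the trifluoromethyl member's at B3LYP-D3(BJ)/def2-SVP and at B3LYP-D3(BJ)/def2-TZVP.

How often such an estimate holds was counted on some computed cases of the class; for further cases it may hold less often.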